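Let us put both partners on the board and read them as drawn. The first is `Cl[C:8]#[N+:7][O-:5]`: a chlorine sits on C8, C8 is drawn with a triple bond to N7, N7 carries the formal positive charge, and O5 carries the formal negative one. The second is `CC(=O)/[CH:3]=[CH:2]/C(C)C`: an alkene between C3 and C2, with an acetyl group on C3 and an isopropyl group on C2, the two groups on opposite sides of the double bond.

Now the product, `CC(=O)[C@@H:3]1[C:8](Cl)=[N:7][O:5][C@H:2]1C(C)C`. We see a ring of five atoms: C3, C8, N7, O5 and C2. To get there, C8-C3 forms and O5-C2 forms. The bond C8-N7 drops to a double bond, and C3-C2 drops to a single bond. The chlorine stays on C8, the acetyl group stays on C3 next to it, and the isopropyl group ends up on the carbon that now carries O5. At the transition state the reacting atoms form a ring of five atoms, and the carbonyl of the acetyl group is s-trans to the reacting C3-C2 double bond.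

What do we want to know? How high is the climb? Where along the path does the top lie? And how do the two new bonds stand, in length and in bond order, as we walk from one end to the other?

Two conventions go up in the corner of the board. For the bonds, bond orders are Wiberg bond orders in the IAO basis and charges are IAO charges. For everything in kcal/mol, energies are given in electronic energy at B3LYP-D3(BJ)/def2-SVP in the gas phase, unless something else is named, and a barrier is counted from the complex of the two partners.

We begin at the reactant end and look at the two gaps that have to close, the one from C8 to C3 and the one from O5 to C2. In the calculation, 3% into the stretch of the path in which the bonds change, the electronic energy at B3LYP-D3(BJ)/def2-SVP in the gas phase stands at 6.8 kcal/mol above the complex of the two partners; C8-C3 is 2.60 Å long (bond order 0.05), O5-C2 is 2.61 Å long (0.06).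

Next we ask for the top of the path and for its place. By the computed bond changes, the transition state lies at 27% of the stretch of the path in which the bonds change, and judged by how far the bond changes have come, the transition state is early. As for the climb itself, the path has a barrier in electronic energy above the complex of the two partners at B3LYP-D3(BJ)/def2-SVP in the gas phase that comes to 10.1 kcal/mol. On the same geometries, a second functional gives a barrier in electronic energy above the complex of the two partners at ωB97M-V/def2-TZVP//B3LYP-D3(BJ)/def2-SVP in the gas phase that comes to 13.1 kcal/mol.

Do the bonds change in separate episodes or in a single one? Here along the path the bonds change in one stage. For each new bond we can also mark its midpoint: C8-C3 is half changed at 46% of the stretch of the path in which the bonds change, and O5-C2 is half changed at 53% of that stretch.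

Finally we walk on toward the product side and look once again at the same two contacts, now inside a ring that is closing, and at where the energy stands relative to our zero. At this place on the computed path, 75% into the stretch of the path in which the bonds change, the electronic energy at B3LYP-D3(BJ)/def2-SVP in the gas phase stands at 16.2 kcal/mol below the complex of the two partners; C8-C3 is 1.66 Å long (bond order 0.86), O5-C2 is 1.93 Å long (0.66).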